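`C[C:2]([O:9][C@H:5](c1ccccn1)[CH:3]=[CH2:1])=[CH2:7]`

A: C7-C1 forms and O9-C5 breaks. That is the whole skeleton change from `C[C:2]([O:9][C@H:5](c1ccccn1)[CH:3]=[CH2:1])=[CH2:7]` to `C[C:2](=[O:9])[CH2:7][CH2:1]/[CH:3]=[CH:5]/c1ccccn1`.

B: And the bonds between them?

A: C2-O9 rises to a double bond and C5-C3 rises to a double bond. C7-C2 drops to a single bond and C3-C1 drops to a single bond. O9 ends as a ketone oxygen, and C5 keeps its pyridyl ring.

B: How are the reacting atoms arranged at the saddle point?

A: They form a ring of six atoms, a chair: C1, C3, C5, O9, C2 and C7.

B: Where do the geometries come from?

A: The saddle point and the minima on both sides were optimised at B3LYP-D3(BJ)/def2-SVP in the gas phase. Every other level is a single point on those structures.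

B: Then two things are open. What does each of the other levels do to the barrier, and how high does the barrier stand at each?

A: The convention comes before any energy: what follows is electronic energy at B3LYP-D3(BJ)/def2-SVP in the gas phase wherever nothing else is named, with each barrier counted from the reactant at its lowest located minimum.

B: Take the basis sets under the geometry's own method, then the other methods.

A: With the Pople-type basis, set against B3LYP-D3(BJ)/def2-SVP, B3LYP-D3(BJ)/6-31G(d)//B3LYP-D3(BJ)/def2-SVP lowers the barrier, counted from the reactant at its lowest located minimum, by 1.6 kcal/mol, both in electronic energy in the gas phase.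

B: And the triple-zeta basis?

A: There, set against B3LYP-D3(BJ)/def2-SVP, B3LYP-D3(BJ)/def2-TZVP//B3LYP-D3(BJ)/def2-SVP lowers the barrier, counted from the reactant at its lowest located minimum, by 1.6 kcal/mol, both in electronic energy in the gas phase.

B: Now the Minnesota level.

A: Set against B3LYP-D3(BJ)/def2-SVP, M06-2X/6-31G(d)//B3LYP-D3(BJ)/def2-SVP raises the barrier, counted from the reactant at its lowest located minimum, by 7.4 kcal/mol, both in electronic energy in the gas phase.

B: One level remains.

A: For it, set against B3LYP-D3(BJ)/def2-SVP, PBE0-D3(BJ)/def2-TZVP//B3LYP-D3(BJ)/def2-SVP raises the barrier, counted from the reactant at its lowest located minimum, by 1.8 kcal/mol, both in electronic energy in the gas phase.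

B: Those are the differences. What are the barriers themselves, in the same order?

A: In the calculation, keeping the structures of the saddle point and of the minima on both sides as B3LYP-D3(BJ)/def2-SVP gave them, the barrier in electronic energy above the reactant at its lowest located minimum in the gas phase is 24.5 kcal/mol at B3LYP-D3(BJ)/def2-SVP, 23.0 kcal/mol at B3LYP-D3(BJ)/6-31G(d), 22.9 kcal/mol at B3LYP-D3(BJ)/def2-TZVP, 32.0 kcal/mol at M06-2X/6-31G(d) and 26.4 kcal/mol at PBE0-D3(BJ)/def2-TZVP.

B: What about the reaction energy, from the allyl vinyl ether to the ketone?

A: The geometry's own level yields a reaction energy in electronic energy between the separate, relaxed molecules of the two sides at B3LYP-D3(BJ)/def2-SVP in the gas phase that comes to -23.3 kcal/mol.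

B: The two other basis sets?

A: One single point has a reaction energy in electronic energy between the separate, relaxed molecules of the two sides at B3LYP-D3(BJ)/6-31G(d)//B3LYP-D3(BJ)/def2-SVP in the gas phase that comes to -24.2 kcal/mol. The next has a reaction energy in electronic energy between the separate, relaxed molecules of the two sides at B3LYP-D3(BJ)/def2-TZVP//B3LYP-D3(BJ)/def2-SVP in the gas phase that comes to -22.9 kcal/mol.

B: And the two remaining levels?

A: The Minnesota level comes with a reaction energy in electronic energy between the separate, relaxed molecules of the two sides at M06-2X/6-31G(d)//B3LYP-D3(BJ)/def2-SVP in the gas phase that comes to -22.0 kcal/mol. The final single point shows a reaction energy in electronic energy between the separate, relaxed molecules of the two sides at PBE0-D3(BJ)/def2-TZVP//B3LYP-D3(BJ)/def2-SVP in the gas phase that comes to -24.0 kcal/mol.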